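The groups around the reacting atoms can be read from the drawn reaction, `CN(C)[C:1]([O:4][C@@H:6](CC#N)[CH:8]=[CH2:3])=[CH2:7]>>CN(C)[C:1](=[O:4])[CH2:7][CH2:3]/[CH:8]=[CH:6]/CC#N`. On the left stands an open-chain ether whose oxygen, O4, links C1 to C6, and each of these two carbons carries one substituent beyond the reacting chain. As drawn, from left to right, this step is a Claisen-type [3,3]-sigmatropic rearrangement of an allyl vinyl or allyl aryl ether, sulfide or amine.

In the reactant, C1 bears the dimethylamino group and the ether oxygen O4, and it is doubly bonded to C7. C7 is a methylene end with two hydrogens and no substituent. On the other side of O4, C6 is a stereocentre as drawn: it bears one hydrogen, a cyanomethyl group and C8. C8 bears one hydrogen and is doubly bonded to C3, another methylene end with no substituent. The reacting atoms therefore make a chain running from C7 through C1, O4, C6 and C8 to C3, with a double bond at each end of it. The dimethylamino group sits directly on C1. The cyano group sits one methylene away from C6, outside the chain.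

One bond forms and one bond breaks. C7-C3 forms, joining the two methylene ends, and O4-C6 breaks, cutting the ether link. The four remaining bonds of the chain change as drawn: C1-O4 rises to a double bond, C7-C1 drops to a single bond, C6-C8 rises to a double bond, and C8-C3 drops to a single bond. Each reacting carbon keeps its hydrogens: two on C7, two on C3, one on C8 and one on C6.

The product on the right is an isomer of the reactant and again an open chain. C1 now belongs to a dimethylamide group, with O4 as its carbonyl oxygen. From C1 the chain runs through the two methylene groups C7 and C3 to the double bond between C8 and C6, which is drawn trans, and C6 carries the cyanomethyl group. C6 is a stereocentre no longer. At the saddle point, the six reacting atoms form a ring with a boat shape.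

How far a bond has come means the share that it has made of its change in Wiberg bond order between the path's two ends; energies are electronic, at B3LYP-D3(BJ)/def2-SVP, in the gas phase, counted from the minimum at the reactant end of the path. The step has a barrier of 18.4 kcal/mol and a reaction energy of -35.0 kcal/mol. The saddle point has C7-C3 at 2.49 Å (bond order 0.27) and O4-C6 at 1.87 Å (bond order 0.47). There the two forming and breaking bonds have come 38% of their way on the mean; in its class, 2,117 steps computed alike, the median is 44% and eight of ten lie between 37% and 54%: this step lies at the lower edge of that span. Halved at the median of their reaction energies, -16.3 kcal/mol, these steps show a median of 41% at the saddle points of the more downhill half and of 46% in the other half: in this class the bonds have come less far at the saddle points of the more downhill steps; this step is of the more downhill half. Three classes computed alike, in the order of their median reaction energies, each with that median and with the median of how far the bonds have come at its saddle points: 165 steps of the kind a Curtius rearrangement: -47.7 kcal/mol, 35%; this step's own class, 2,117 steps: -16.3 kcal/mol, 44%; 34 steps of the kind a [2+2] cycloreversion of a beta-lactam to an alkene and an isocyanate: +13.8 kcal/mol, 66%. At the more reliable ωB97M-V/def2-TZVP the median reaction energy for the Curtius rearrangement would be about -56 kcal/mol in place of -47.7 kcal/mol.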